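Look at the step on the board with me: `COC(OC)[C@@H:6]([CH:8]=[CH2:9])[S:3][C:7]#[N:1]>>COC(OC)/[CH:6]=[CH:8]/[CH2:9][N:1]=[C:7]=[S:3]`. The forecaster thought at once of a loop of six atoms, running S3, C6, C8, C9, N1, C7 and back to S3. The step drawn here, read from left to right, is a [3,3]-sigmatropic rearrangement of an allylic cyanate or thiocyanate to an isocyanate or isothiocyanate.

Now read the drawing for yourself, atom by atom. In the reactant, S3 is bonded to C6 and to C7, and C7 is joined to N1 by a triple bond. C6 bears the dimethoxymethyl group and also the vinyl unit, whose two carbons C8 and C9 share a double bond. What has to happen to reach the product? N1-C9 forms and S3-C6 breaks. In the product you see C7 doubly bonded to both N1 and S3, and the carbon-carbon double bond now joins C6 and C8. The dimethoxymethyl group stays on C6 throughout. One convention you will need for later: by bond order is meant the Wiberg bond order in the IAO basis, by charge the IAO charge, at B3LYP-D3(BJ)/def2-SVP.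

So what did somebody with only these structures make of the step? The forecaster reasoned that the carbon-sulfur bond was long and weak. The forecaster argued that the dimethoxymethyl group on C6 would give electronic help as that bond broke. From the weak bond and that help, the forecaster reasoned its way to one figure for the barrier. What about the shape of the transition state? The forecaster pictured both partial bonds as long, and it guessed a figure for each. The forecaster expected bond breaking and bond making to have progressed to a similar degree, and it concluded that the transition state would be central.

Now you can turn to the calculation and take the items one at a time. Begin with the bond that goes. The optimised reactant has S3-C6 at 1.89 Å at the reactant end of the path. The optimised saddle structure, the transition state of this step, has S3-C6 at 2.59 Å at the transition state. The forecast of 2.55 Å for S3-C6 came out 0.04 Å too short, which counts as a hit.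

Across the ring stands the bond that is coming, with N1-C9 at 2.17 Å. For this distance, the forecast of 2.25 Å for N1-C9 came out 0.08 Å too long, which counts as a hit. The finished molecule then shows N1-C9 at 1.43 Å at the product end of the path.

What do the bond orders tell you at that same point? The two bonds in play have a bond order of 0.29 for N1-C9 at the transition state and a bond order of 0.32 for S3-C6. The sulfur-carbon-nitrogen side of the ring shows a bond order of 1.51 for C7-S3 and a bond order of 2.42 for N1-C7. The three-carbon side shows a bond order of 1.48 for C6-C8 and a bond order of 1.46 for C8-C9.

How far has each of the two bonds come? S3-C6 has covered 65% of the way to its product bond order, and N1-C9 has covered 29% of the way to its product bond order. So bond breaking is further ahead of bond making than the forecaster expected when it guessed at similar progress. The two forming and breaking bonds have made 47% of their change in bond order on average. The blind forecast that the transition state would be central holds: the transition state is central. And the sequence along the path? Along the path S3-C6 changes before N1-C9. Put in terms of the saddle point alone, at the transition state, S3-C6 is further along than N1-C9. The path runs in one stage.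

Look next at two atoms of the thiocyanate unit. The path takes you from S3 with a charge of 0.22 e at the reactant end of the path to S3 with a charge of -0.01 e at the transition state. At the other end of that unit, the same comparison pairs N1 with a charge of -0.23 e at the reactant end of the path with N1 with a charge of -0.30 e at the transition state.

That leaves the energies. The setting, unless another is named: electronic energy, ωB97M-V/def2-TZVP//B3LYP-D3(BJ)/def2-SVP, the gas phase, with a barrier measured from the minimum at the reactant end of the path. How does the step end? The calculation arrives at a reaction energy that comes to -5.6 kcal/mol in electronic energy between the minima at the two ends of the path at ωB97M-V/def2-TZVP//B3LYP-D3(BJ)/def2-SVP in the gas phase.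

What does a continuum medium do to the climb? At B3LYP-D3(BJ)/def2-SVP, in electronic energy, the SMD (solvation model based on density) continuum model of acetonitrile in place of the gas phase lowers the barrier, counted from the reactant at its lowest located minimum, by 1.3 kcal/mol. With the other continuum model, at B3LYP-D3(BJ)/def2-SVP, in electronic energy, a conductor-like polarizable continuum model of acetonitrile in place of the gas phase moves the barrier, counted from the reactant at its lowest located minimum, by 0.3 kcal/mol: the two values count as about the same.

And how high is the climb itself? With the saddle point and the minima on both sides kept as optimised at B3LYP-D3(BJ)/def2-SVP, the barrier in electronic energy above the minimum at the reactant end of the path in the gas phase comes to 16.8 kcal/mol at B3LYP-D3(BJ)/def2-SVP, 16.5 kcal/mol at B3LYP/6-31G(d), 17.3 kcal/mol at B3LYP-D3(BJ)/def2-TZVP, 24.8 kcal/mol at ωB97X-D/def2-TZVP and 25.3 kcal/mol at ωB97M-V/def2-TZVP. The blind forecast of 23.0 kcal/mol for the barrier in electronic energy above the minimum at the reactant end of the path at ωB97M-V/def2-TZVP//B3LYP-D3(BJ)/def2-SVP in the gas phase came out 2.3 kcal/mol too low.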